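`O=[C:8]1[O:9][C@@H:2]2[CH:4]=[CH:7][C@@:10]1(F)[CH:3]=[CH:1]2>>O=[C:8]=[O:9].F[c:10]1[cH:7][cH:4][cH:2][cH:1][cH:3]1`

`COc1ccc([C:3]2=[CH:1][C@@H:2]3[O:9][C:8](=O)[C@@:10]2(F)[CH:7]=[CH:4]3)cc1>>O=[C:8]=[O:9].COc1ccc(-[c:3]2[c:10](F)[cH:7][cH:4][cH:2][cH:1]2)cc1`

Each of the two reactions drawn here, read from left to right, is a retro-Diels-Alder loss of carbon dioxide from the bicyclic adduct of a 2-pyrone and an alkyne.

Both the hydrogen member and the 4-methoxyphenyl member start from the same bicyclic skeleton: a six-membered carbon ring with two carbon-carbon double bonds, spanned across opposite corners by an ester link. The two bridgehead atoms are C2, which carries a hydrogen and O9, and C10, which carries fluorine and the carbonyl carbon C8. C3-C1 and C7-C4 are the double bonds of the ring, with C3 and C7 attached to C10 and with C1 and C4 attached to C2. In both reactions two bonds break, C10-C8 and C2-O9, and no new bond forms between separate fragments. C8 and O9 leave with the carbonyl oxygen as carbon dioxide, in which O9-C8 rises to a double bond. The carbon ring remains and becomes a benzene ring with fluorine on C10. The one group that is changed stands on C3: the hydrogen member has hydrogen there, the 4-methoxyphenyl member a 4-methoxyphenyl group. C3 belongs to neither breaking bond, and it is bonded directly to C10, an atom of the breaking bond C10-C8. The other product is fluorobenzene for the hydrogen member; for the 4-methoxyphenyl member it is a biaryl with the fluorine on C10 and the 4-methoxyphenyl group on the neighbouring ring atom C3.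

Both members' barriers are counted from the reactant at its lowest located minimum; all barriers here are electronic energies from one level, B3LYP-D3(BJ)/def2-SVP; each structure is the one optimised in the gas phase, with the solvent model added by a single-point calculation; no lower barrier is named where the two lie within 1.0 kcal/mol. In the gas phase the calculation gives 13.1 kcal/mol for the hydrogen member and 11.8 kcal/mol for the 4-methoxyphenyl member; between the two lies a gap of 1.3 kcal/mol, the 4-methoxyphenyl member being the lower. For the hydrogen member the barrier in a conductor-like polarizable continuum model of acetonitrile is 12.1 kcal/mol, for the 4-methoxyphenyl member it is 10.6 kcal/mol: the two lie 1.5 kcal/mol apart, and the 4-methoxyphenyl member has the lower barrier. The hydrogen member's barrier moves by -1.0 kcal/mol from the gas phase to the conductor-like model of acetonitrile, the 4-methoxyphenyl member's by -1.2 kcal/mol; the gap between the two, counted as the 4-methoxyphenyl member's barrier less the hydrogen member's, changes from -1.3 kcal/mol to -1.5 kcal/mol, by 0.2 kcal/mol. With 329 pairs of 247 reactions of this class counted, barriers move by 1.0 kcal/mol in the median, gaps by 0.4 kcal/mol, each taken without its sign; in eight of ten pairs the gap moves by 0.7 kcal/mol at most; of the 129 pairs with a called gap in the gas phase the order is the same in the conductor-like model of acetonitrile for 109, the other way round for none and too close to call for 20; the class's count takes in this pair too. Turning to a further pair of the class, carry the gap over from the gas phase to the conductor-like model of acetonitrile unchanged and allow 0.7 kcal/mol, which covers eight cases of ten; a single barrier is another matter: its median move, 1.0 kcal/mol, is at least twice the gap's, 0.4 kcal/mol; what is counted is what the change of medium does to a pair's gap, not the error of the continuum model. This pair's own move of the gap, 0.2 kcal/mol, lies within the 0.7 kcal/mol that covers eight cases of ten; and the order stands: the lower barrier is the 4-methoxyphenyl member's in the gas phase and in the conductor-like model of acetonitrile.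

How often such an estimate holds was counted on some computed cases of the class; for further cases it may hold less often.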